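The question is how high the barrier of this step stands, and what that height depends on.

As drawn, `C1CCC(=[S:1])C1.C1CC1[C:4](=[O:2])[O:8][OH:3]>>C1CCC(=[S:1]=[O:3])C1.C1CC1[C:4]([OH:2])=[O:8]` has S1 doubly bonded to a carbon of a five-membered ring. On the other partner, C4 bears a cyclopropyl ring, the carbonyl oxygen O2 and the peroxy oxygen O8. O8 is joined to O3, and O3 carries H3. Two bonds form, S1-O3 and H3-O2, and two break, O3-H3 and O3-O8. C4-O2 drops to a single bond and O8-C4 rises to a double bond. The step drawn here, read from left to right, is an oxidation of a thiocarbonyl compound at sulfur to a sulfine (a thiocarbonyl oxide) by a peracid.

From these structures one would expect the soft, strongly nucleophilic sulfur to attack the weakly bound O3 easily. The forecaster expected a low barrier above the separated molecules. The forecaster reasoned that a strong sulfur-oxygen bond would replace the weak oxygen-oxygen single bond. It expected a strongly downhill step.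

Now to the calculation. Energies are given in electronic energy at ωB97M-V/def2-TZVP//B3LYP-D3(BJ)/def2-SVP in the gas phase and a barrier is counted from the separated molecules, unless something else is named. For this saddle point, the calculation gives a barrier of 16.0 kcal/mol at ωB97M-V/def2-TZVP//B3LYP-D3(BJ)/def2-SVP in the gas phase, in electronic energy, above the separated molecules. On the height of the climb, the blind forecast of 10.0 kcal/mol for the barrier in electronic energy above the separated molecules at ωB97M-V/def2-TZVP//B3LYP-D3(BJ)/def2-SVP in the gas phase was 6.0 kcal/mol too low.

That count starts from the separated molecules. The two partners also form a complex, and the count can start there instead. From that minimum, the same saddle point stands at a barrier of 20.6 kcal/mol at ωB97M-V/def2-TZVP//B3LYP-D3(BJ)/def2-SVP in the gas phase, in electronic energy, above the complex of the two partners.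

The two zeros can also be compared with the method that gave the geometries. Counted from the complex of the two partners the barrier in electronic energy at B3LYP-D3(BJ)/def2-SVP in the gas phase is 7.5 kcal/mol higher than counted from the separated molecules. The depth of the complex is no sharp number here: in a double-zeta basis close partners borrow each other's basis functions, and that lowers both the complex and the transition state by a few kcal/mol against the separated molecules.

The next comparison keeps the structures fixed and changes only the method for the energy. One set of structures, the saddle point and the minima on both sides as optimised at B3LYP-D3(BJ)/def2-SVP, gives a barrier in electronic energy above the separated molecules in the gas phase of 4.8 kcal/mol at B3LYP-D3(BJ)/def2-SVP, 19.2 kcal/mol at M06-2X/6-31G(d), 19.2 kcal/mol at M06-2X/def2-TZVP and 16.0 kcal/mol at ωB97M-V/def2-TZVP. Two of these entries can also be read as shifts. Set against B3LYP-D3(BJ)/def2-SVP, M06-2X/6-31G(d)//B3LYP-D3(BJ)/def2-SVP raises the barrier, counted from the separated molecules, by 14.4 kcal/mol; both barriers are in electronic energy in the gas phase. Set against B3LYP-D3(BJ)/def2-SVP, M06-2X/def2-TZVP//B3LYP-D3(BJ)/def2-SVP raises the barrier, counted from the separated molecules, by 14.4 kcal/mol; both barriers are in electronic energy in the gas phase.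

The step ends in `O=S=C1CCCC1` and `O=C(O)C1CC1`. The path has a reaction energy of -55.8 kcal/mol at ωB97M-V/def2-TZVP//B3LYP-D3(BJ)/def2-SVP in the gas phase, in electronic energy, between the minima at the two ends of the path. The same minima show a reaction energy of -46.9 kcal/mol at B3LYP-D3(BJ)/def2-SVP in the gas phase, in electronic energy, between the minima at the two ends of the path. The two sides have a reaction energy of -48.2 kcal/mol at ωB97M-V/def2-TZVP//B3LYP-D3(BJ)/def2-SVP in the gas phase, in electronic energy, between the separate, relaxed molecules of the two sides. The blind forecast of -47.0 kcal/mol for the reaction energy in electronic energy between the separate, relaxed molecules of the two sides at ωB97M-V/def2-TZVP//B3LYP-D3(BJ)/def2-SVP in the gas phase was 1.2 kcal/mol too high, which counts as a hit.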